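Notes to self on this ene-type step. The forecaster could see the drawn structures, the list of changing bonds, the level and the medium; it could see no energy, no length and no bond order from the calculation. The reaction as drawn is `[H]/N=[CH:7]/N.[H]/[N:8]=[CH:9]/[N:4]=[C:2]=C>>[H]/N=[C:7](/N)[C:2](=C)/[N:4]=[CH:9]\[NH2:8]`. To fix the names, partner A is `[H]/N=[CH:7]/N`, which bears H7 and C7, and partner B is `[H]/[N:8]=[CH:9]/[N:4]=[C:2]=C`, which bears C2, N4, N8 and C9. Reading the drawing: C7-C2 forms, N8-H7 forms and C7-H7 breaks. The reacting atoms H7, C7, C2, N4, C9 and N8 close a ring of six atoms at the transition state.

The forecast went like this. The forecaster mistakenly reasoned that the two nitrogen substituents on C7 make that carbon a usable nucleophile toward C2, though in an amidine the carbon is electrophilic and the nucleophilic site is the imine nitrogen. It reasoned that the lone pair on N8 could take up the migrating H7. Against that, the forecaster argued that cleaving a carbon-hydrogen bond in a pericyclic setting should be costly, since that bond was thought to be strong and not polarised toward giving up a proton. The forecaster thought that the cumulated acceptor and the added conjugation in the product would take something off the cost, but it expected the barrier to stay in the range of thermal ene reactions with unactivated donors. For the geometry, the forecaster pictured C7-C2 as clearly partial at the saddle point. It expected H7 to sit roughly midway between C7 and N8. With both forming bonds judged to be about midway, the forecaster concluded that the transition state would be central.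

Now the calculation, geometry before energy. The optimised saddle point has C7-C2 at 2.14 Å at the transition state, against C7-C2 at 1.51 Å at the product end of the path. The blind forecast of 2.15 Å for C7-C2 at the transition state came out 0.01 Å too long, which counts as a hit. The hydrogen is next: the same structure shows N8-H7 at 1.38 Å and C7-H7 at 1.32 Å. For the new bond to nitrogen, the forecast of 1.40 Å for N8-H7 came out 0.02 Å too long, which counts as a hit.

How far have the bonds come? A convention to remember: the charges are IAO charges and the bond orders are of Wiberg's kind, in the IAO basis, at B3LYP-D3(BJ)/def2-SVP. By that count, C7-C2 stands at 32% of its change in bond order at the transition state, and N8-H7 stands at 42% of its change in bond order. For the bond that breaks, C7-H7 stands at 47% of its change in bond order. Over the set, the three forming and breaking bonds have made 40% of their change in bond order on average. Regarding where the saddle point lies on the path, the blind forecast that the transition state would be central holds: the saddle point is central.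

Energies close the notes. Convention here: barriers are counted from the complex of the two partners; unless something else is named they are given in electronic energy, in the gas phase, at ωB97M-V/def2-TZVP//B3LYP-D3(BJ)/def2-SVP. The product side comes with a reaction energy in electronic energy between the minima at the two ends of the path at ωB97M-V/def2-TZVP//B3LYP-D3(BJ)/def2-SVP in the gas phase that comes to -34.3 kcal/mol. The climb itself is a barrier of 37.9 kcal/mol in electronic energy above the complex of the two partners at ωB97M-V/def2-TZVP//B3LYP-D3(BJ)/def2-SVP in the gas phase. On that height, the blind forecast of 29.0 kcal/mol for the barrier in electronic energy above the complex of the two partners at ωB97M-V/def2-TZVP//B3LYP-D3(BJ)/def2-SVP in the gas phase came out 8.9 kcal/mol too low.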